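Both paths start from the same two molecules, the azide `N#CC[N:7]=[N+:6]=[N-:9]` and the alkene `CO[C:5](C)=[CH2:8]`, and both end in a five-membered ring holding N7, N6, N9, C5 and C8. Both make two new bonds, one from each end of the nitrogen chain to one alkene carbon. In both, N7-N6 drops to a single bond and C5-C8 drops to a single bond. The chain reads N7, N6, N9, with a formal plus charge on N6 and a formal minus charge on N9. N7 carries the cyanomethyl group and N9 carries no substituent. On the alkene, C5 carries the methoxy and methyl groups, and C8 is a plain methylene end.

What differs is the pairing. On the substituted carbon at substituted nitrogen path, `N#CC[N:7]=[N+:6]=[N-:9].CO[C:5](C)=[CH2:8]>>CO[C@:5]1(C)[N:7](CC#N)[N:6]=[N:9][CH2:8]1`, N7-C5 and N9-C8 form, giving `CO[C@@]1(C)CN=NN1CC#N`. There, the two substituted atoms end up joined to each other, and the terminal nitrogen goes to the methylene end. On the substituted carbon at terminal nitrogen path, `N#CC[N:7]=[N+:6]=[N-:9].CO[C:5](C)=[CH2:8]>>CO[C@:5]1(C)[N:9]=[N:6][N:7](CC#N)[CH2:8]1`, N7-C8 and N9-C5 form, giving `CO[C@@:5]1(C)[CH2:8][N:7](CC#N)[N:6]=[N:9]1`. One product has N7 joined to C5, the other has N7 joined to C8.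

Questions to keep open: how long are the new bonds at each transition state? Does either path close one of its bonds ahead of the other? What barrier does each path have from the common zero, and what separates the two saddle points?

Each transition state has its reacting atoms in a ring of five. Take the substituted carbon at substituted nitrogen path now. Its optimised saddle point has 2.34 Å for N7-C5 and 2.05 Å for N9-C8 at the transition state of the substituted carbon at substituted nitrogen path. Lengths alone leave the bond orders open, and the bond orders are of Wiberg's kind, in the IAO basis, at B3LYP-D3(BJ)/def2-SVP. On that basis, N7-C5 stands at 22% of its change in bond order at the transition state of the substituted carbon at substituted nitrogen path, and N9-C8 stands at 43% of its change in bond order.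

Now the substituted carbon at terminal nitrogen path, same two questions. Its saddle point has 2.15 Å for N7-C8 and 2.24 Å for N9-C5 at the transition state of the substituted carbon at terminal nitrogen path. As for bond orders, N7-C8 stands at 34% of its change in bond order, and N9-C5 stands at 31% of its change in bond order.

Both geometries are in hand, so on to the energies. The level is ωB97M-V/def2-TZVP//B3LYP-D3(BJ)/def2-SVP in the gas phase and the energies are given in electronic energy, unless something else is named; a barrier is counted from the separated molecules. Setting the two saddle points side by side in the calculation, going from the substituted carbon at terminal nitrogen path to the substituted carbon at substituted nitrogen path lowers the barrier in electronic energy above the separated molecules at ωB97M-V/def2-TZVP//B3LYP-D3(BJ)/def2-SVP in the gas phase by 7.3 kcal/mol, from 25.4 kcal/mol to 18.1 kcal/mol. The substituted carbon at substituted nitrogen path is favoured over the substituted carbon at terminal nitrogen path, of the paths computed.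

What separates the two transition states? Start with the balance between the two new bonds on each path. At the transition state of the substituted carbon at substituted nitrogen path, N7-C5 is less advanced than N9-C8. For the other pairing, N7-C8 and N9-C5 are about equally far along at the transition state of the substituted carbon at terminal nitrogen path.

Next question: where does each saddle point stand along its path? The transition state is early in both paths.

And the two products? The rings hold the same atoms and differ in which atoms neighbour which. The reaction energy in electronic energy between the separate, relaxed molecules of the two sides at ωB97M-V/def2-TZVP//B3LYP-D3(BJ)/def2-SVP in the gas phase on the substituted carbon at substituted nitrogen path, -32.9 kcal/mol, is lower than that on the substituted carbon at terminal nitrogen path, -31.3 kcal/mol.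

For a second pair of barriers to set beside that gap, the barrier in electronic energy above the separated molecules at B3LYP-D3(BJ)/def2-SVP in the gas phase on the substituted carbon at terminal nitrogen path, 18.5 kcal/mol, is higher than that on the substituted carbon at substituted nitrogen path, 10.7 kcal/mol.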